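On the whiteboard we have a five-membered ring with two ring oxygens, a methyl group on the carbon between them, an exocyclic imine on another ring carbon, and a methylene group beside that imine carbon.

`[H]/N=C1\O[C@@H](C)[O:8][CH2:7]1>>[H]/N=C1\O[C@@H](C)[O+:8]=[C-:7]1.[H][H]`

As drawn, both hydrogens leave the methylene carbon as dihydrogen: C7-H7a breaks, C7-H7b breaks, and H7a-H7b forms. For the far side we keep in mind that the product end of the path is one complex in which the product molecules lie side by side.

Reactant end of the path, transition state, product end: in that order, the named atoms' IAO charges, at B3LYP-D3(BJ)/def2-SVP, in e: O8 -0.39, -0.27, -0.21; C7 -0.08, -0.03, -0.02; H7a 0.17, 0.13, 0.01; H7b 0.13, -0.04, -0.02.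

H7b is one of the two hydrogens drawn on the methylene carbon C7, and the largest shift toward negative charge among the named atoms on the way to the transition state is H7b's: 0.17 e. O8 is the ring oxygen bonded directly to C7, with the methyl-bearing carbon on its other side, and on the way to the transition state O8 has become more positive by 0.12 e: the largest such shift among the named atoms. Most of the shift in charge on the named atoms is done by the transition state.

Bond by bond, the Wiberg order (IAO basis, at B3LYP-D3(BJ)/def2-SVP) at the reactant end of the path, the transition state, the product end: H7a-H7b 0.00, 0.46, 0.98; C7-H7a 0.93, 0.49, 0.01; C7-H7b 0.92, 0.39, 0.01; O8-C7 0.96, 1.28, 1.52.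

The synchronicity at the transition state is 0.93: it is counted only over the bonds that form or break (H7a-H7b, C7-H7a and C7-H7b), not over those that only change their order, and 1 would mean that all of them have gone through the same share of their change in bond order.

H7b sits at the end of two of the changing bonds, its old bond to the ring carbon and its new bond to the other hydrogen. The Wiberg orders of an atom's own changing bonds, summed at the reactant end of the path, then at the transition state, then at the product end: H7b (H7a-H7b and C7-H7b): 0.92, 0.85, 0.99, with a value at the transition state that is neither its lowest nor its highest by as much as 0.10.

For pulling both hydrogens off the one ring carbon C7, we get from the calculation a barrier of 91.7 kcal/mol in electronic energy above the minimum at the reactant end of the path at ωB97M-V/def2-TZVP//B3LYP-D3(BJ)/def2-SVP in the gas phase.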